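Notes on this one, with the groups at the reacting atoms taken straight off the drawing: `O=[C:8]=[CH:3]F.CCC[CH:1]=[O:4]>>CCC[C@@H:1]1[C@H:3](F)[C:8](=O)[O:4]1`. The ketene `O=[C:8]=[CH:3]F` has two carbons in its cumulated unit. C8 is the central one: its only other partner is a doubly bonded oxygen, and it carries no hydrogen and no substituent. C3 is the outer one, and it carries one fluorine and one hydrogen. So the fluorine sits directly on a reacting atom, and C8 stands right next to it. The aldehyde `CCC[CH:1]=[O:4]` brings C1 and O4. C1 carries one hydrogen and a straight propyl group, so a methylene of that chain stands next to C1. O4 bears nothing apart from its double bond to C1. Neither partner contains a ring, and no charges are drawn anywhere. The product `CCC[C@H]1OC(=O)[C@H]1F` is a lactone with a four-membered ring.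

The step drawn here, read from left to right, is a [2+2] cycloaddition of a ketene with a carbonyl compound to a beta-lactone.

Now the account, atom by atom. Two bonds form and none breaks as drawn. C3-C1 forms between the fluorine-bearing carbon of the ketene and the carbonyl carbon of the aldehyde. C8-O4 forms between the central ketene carbon and the aldehyde oxygen. C3-C8 drops to a single bond, and C1-O4 drops to a single bond. Going round the new ring one meets O4, C1, C3, C8 and then O4 again. The oxygen that C8 held in the ketene stays on it, doubly bonded, as the lactone carbonyl outside the ring. C8 is now the carbonyl carbon of an ester, with O4 as its ring oxygen, and the fluorine stands on C3, the ring carbon next to that carbonyl. C3 still carries its hydrogen as well, and C1 still carries its propyl group and hydrogen, so these two neighbouring ring carbons each bear one substituent beyond hydrogen. Both are stereocentres as drawn, and the labelled product `CCC[C@@H:1]1[C@H:3](F)[C:8](=O)[O:4]1` gives their configuration.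

Energies are electronic, at B3LYP-D3(BJ)/def2-SVP in the gas phase, counted from the complex of the two partners; how far a bond has come means the share made of its change in Wiberg bond order between the path's two ends. The barrier comes to 14.8 kcal/mol, the reaction energy to -38.5 kcal/mol. The saddle point in numbers: C3-C1 2.37 Å (bond order 0.23) and C8-O4 1.85 Å (bond order 0.38). The 342 steps of its class, computed alike, have a median of 34% for how far the two forming bonds have come at the saddle point, and eight of ten lie between 29% and 41%; here it is 29% on the mean: this step lies at the lower edge of that span, within a point of its end. Halved at the median of their reaction energies, -30.7 kcal/mol, these steps show a median of 32% at the saddle points of the more downhill half and of 36% in the other half: 4 points apart, the more downhill half the less far along, but step by step the tie is weak (a correlation of +0.33 between reaction energy and progress; under +0.50): in this class the two halves do not part clearly; this step is of the more downhill half. Three classes, computed alike and ordered by their median reaction energies, each with that median and, behind it, the median of how far the bonds have come at its saddle points: a 1,3-dipolar cycloaddition of a nitrile ylide to an alkene, 166 steps: -61.9 kcal/mol, 23%; this step's class, 342 steps: -30.7 kcal/mol, 34%; a Cope rearrangement, 509 steps: -2.0 kcal/mol, 49%. On a next step of this step's class allow for 7 points to either side of the class's median: eight of ten or more of its steps lie within that. At the more reliable ωB97M-V/def2-TZVP the median reaction energy for the 1,3-dipolar cycloaddition of a nitrile ylide to an alkene would be about -70 kcal/mol in place of -61.9 kcal/mol.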